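A: Start at the reactant end with `COc1ccccc1[N+:1](=[CH2:4])[C-:6](C#N)[C:9](C)=[O:7]`. N1 carries the positive charge and an aryl ring with a methoxy group on the ring position next to the one bearing N1. N1 is double-bonded to the methylene carbon C4 and single-bonded to C6. C6 carries the negative charge, a cyano group and an acetyl group, whose carbon is C9 and whose oxygen is O7.

B: What does it become?

A: It becomes `COc1ccccc1[N:1]1[CH2:4][O:7][C:9](C)=[C:6]1C#N`. The step drawn here, read from left to right, is a ring closure of an acyl azomethine ylide to a 4-oxazoline.

B: Which atom of the acetyl group does C4 reach, as drawn?

A: The oxygen, O7, and C9 stays bonded to it. One bond forms, C4-O7. The product holds a five-membered ring with one nitrogen, one oxygen and three carbons.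

B: And the bonds already there?

A: N1-C4 drops to a single bond, C9-O7 drops to a single bond, and C6-C9 rises to a double bond. C4 now links N1 and O7. In the product every atom is neutral as drawn.

B: Does anything leave the skeleton?

A: Nothing leaves. Reactant and product hold the same atoms, and the aryl ring stays on N1, the cyano group on C6 and the methyl group on C9.

B: Then to the path. What conventions apply?

A: One convention: unless something else is named, barriers are counted from the minimum at the reactant end of the path and given in electronic energy, in the gas phase, at B3LYP-D3(BJ)/def2-SVP. A second: the charges are IAO charges and the bond orders are of Wiberg's kind, in the IAO basis. Along the path the bonds change in one stage.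

B: Take C4 and O7. Where do they stand on the way up the path, and at what energy?

A: 26% of the way along the stretch of the path in which the bonds change, the electronic energy at B3LYP-D3(BJ)/def2-SVP in the gas phase lies 7.2 kcal/mol above the minimum at the reactant end of the path; C4-O7 measures 2.31 Å (bond order 0.20).

B: Where does the transition state lie?

A: The transition state comes at 48% of the stretch of the path in which the bonds change. Judged by how far the bond change has come at the transition state, 30% (under 40% early, over 60% late), the transition state is early; the per cent of the stretch says where it lies on the way, which is another measure.

B: How high is it?

A: The climb comes out as a 7.9 kcal/mol barrier above the minimum at the reactant end of the path, in electronic energy at B3LYP-D3(BJ)/def2-SVP in the gas phase. Beside it stands a 6.6 kcal/mol barrier above the minimum at the reactant end of the path, in electronic energy at ωB97M-V/def2-TZVP//B3LYP-D3(BJ)/def2-SVP in the gas phase.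

B: At what point has C4-O7 made half of its change?

A: C4-O7 has made half of its change by 64% of the stretch of the path in which the bonds change.

B: And what does C4-O7 measure toward the close of that stretch?

A: 98% of the way along the stretch of the path in which the bonds change, the electronic energy at B3LYP-D3(BJ)/def2-SVP in the gas phase lies 3.9 kcal/mol below the minimum at the reactant end of the path; C4-O7 measures 1.50 Å (bond order 0.87). The path goes on beyond the point at 98% of that stretch: the energy there is still 3.2 kcal/mol above the minimum at the product end of the path. The calculation gives a reaction energy that comes to -7.1 kcal/mol between the minima at the two ends of the path, in electronic energy at B3LYP-D3(BJ)/def2-SVP in the gas phase.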